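The reaction as drawn is `[H]/N=[C:2](\C)[C@H:7](O)[CH:9]=[O:3]>>[H]/N=[C:2](\C)[O:3]/[CH:9]=[CH:7]/O`; imine, methyl, hydroxyl and aldehyde groups sit on or next to its reacting atoms. What is called its class here: steps of two public data sets, computed anew, whose bonds form, break and change in order between the same elements and in the same pattern as this one's. The reactant is an open chain of four carbon atoms, with neither a ring nor a formal charge. C2 is the imine carbon: it is double-bonded to a nitrogen that bears one hydrogen, it carries the methyl group, and its remaining neighbour is C7. C7 is a stereocentre with one hydrogen and a hydroxyl group, and it links C2 to C9. C9 is the aldehyde carbon, with one hydrogen and a double bond to O3. The reacting atoms are C2, C7, C9 and O3, and the nitrogen, the methyl group and the hydroxyl group keep their drawn attachments. The step shifts C2 from a carbon to an oxygen: C2-O3 forms and C7-C2 breaks. C7-C9 rises to a double bond, and C9-O3 drops to a single bond. At the saddle point the reacting atoms form a ring of four atoms. The product `[H]/N=[C:2](\C)[O:3]/[CH:9]=[CH:7]/O` is an open chain with two new features. O3 now bridges C2 and C9, giving an imidate linkage in which C2 bears the nitrogen, the methyl group and O3. A carbon-carbon double bond now joins C9 and C7, drawn trans, with O3 on C9 and the hydroxyl group on C7; each of these two carbons bears one hydrogen, and C7 is no longer a stereocentre. Barriers from the minimum at the reactant end of the path, in electronic energy, in the gas phase, on geometries optimised at B3LYP-D3(BJ)/def2-SVP. The barrier of this step: 77.4 kcal/mol at B3LYP/def2-SVP; 77.7 kcal/mol at B3LYP-D3(BJ)/def2-SVP; the move, +0.3 kcal/mol. That move has a median of +0.3 kcal/mol in its class (241 steps computed alike) and runs from -0.4 kcal/mol to +0.7 kcal/mol in eight of ten: this step lies inside that span. Between B3LYP/def2-SVP and B3LYP-D3(BJ)/def2-SVP the class's median move is small, +0.3 kcal/mol: on a next step of this class computed alike it is the allowance that counts: 0.7 kcal/mol around the barrier at B3LYP/def2-SVP with the median added, as in eight of ten or more of these steps. For this step too the sum came within the allowance: 77.7 kcal/mol, 0.0 kcal/mol from its barrier at B3LYP-D3(BJ)/def2-SVP; taken as it is, the barrier at B3LYP/def2-SVP misses that at B3LYP-D3(BJ)/def2-SVP by 0.3 kcal/mol; this step is one of the 241 steps counted.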